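How much bonding joins the two reactants at the transition state of the following step, and how high does that transition state stand?

The step is drawn as `C(/c1c2c(c(ccc2)C(=O)O)[nH]c1)=C1/SC(=S)N(C1=O)C[CH:1]=[CH2:6].C1CC([C:2]#[N+:8][O-:3])CCC1>>[C@H:1]1(CN2C(S/C(=C\c3c[nH]c4c3cccc4C(=O)O)C2=O)=S)[O:3][N:8]=[C:2](C2CCCCC2)[CH2:6]1`. In kind, the step is a cycloaddition of a nitrile oxide to a terminal alkene.

Reading the labels, the alkene of the substrate's allyl arm supplies C1 and C6, and the cyclohexyl nitrile oxide supplies the chain C2, N8 and O3, with a formal positive charge on N8 and a formal negative charge on O3. C6-C2 and C1-O3 form. The product carries a new five-membered ring. C6-C1 turns into a single bond, and C2-N8, a triple bond as drawn in the reactant, is a double bond in the product. N8-O3 is drawn as a single bond on both sides.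

What sits around these atoms? C6 is a terminal methylene carbon. C1 carries one hydrogen and a methylene group tied to the nitrogen of the five-membered ring with the thiocarbonyl and carbonyl groups. C2 bears the cyclohexyl ring. The indole with its carboxylic acid group is joined to that five-membered ring through a further carbon-carbon double bond, and none of its atoms carries a label.

Two questions are open. How far apart are the reacting atoms at the saddle point? Do the new bonds reach the same bond order there?

The calculated geometry has 2.13 Å for C6-C2 and 2.29 Å for C1-O3 at the saddle point. The new ring has C6-C2 measuring 1.51 Å at the product end of the path and C1-O3 at 1.44 Å at the path's end.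

For the bonding, GFN2-xTB gave the Wiberg bond orders and the charges. The calculation places C6-C2 with a bond order of 0.28 at the transition state and C1-O3 with a bond order of 0.20. Beside them stand C6-C1 with a bond order of 1.68, C2-N8 with a bond order of 2.11 and N8-O3 with a bond order of 1.35.

How high, then, does this structure stand?

A neural network potential named OrbMol v2 produced the energies and coordinates. The potential stands in for ωB97M-V/def2-TZVPD. A small network trained on related steps at the potential's target DFT level corrected geometries and energies alike. For the energies, barriers are counted from the complex of both partners, as gas-phase electronic energy. The calculation arrives at a 19.3 kcal/mol barrier. On the product side stands an energy change of -41.6 kcal/mol, from start to end of the path. The barrier starts from one arrangement and conformer of the partners, and a lower one is not ruled out.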